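`C=[C:7]([O:9]C)[C:4](O)=[C:8]=[O:1]`

Which bonds have to be made and which broken around O9, C7 and C8 in `C=[C:7]([O:9]C)[C:4](O)=[C:8]=[O:1]>>C=[C:7]=[C:4](O)[C:8](=[O:1])[O:9]C`? Sorted by what happens to the bonds, this step stands with steps that start from one molecule, from two public data sets, recomputed alike, in which likewise a carbon-oxygen bond forms, a carbon-oxygen bond breaks, a carbon-carbon single bond becomes a double bond and a carbon-carbon double bond becomes a single bond. Of a structure only the changing bonds, and which of them have an atom in common, decide on membership; 10 non-hydrogen atoms is the largest member's size.

Start with the reactant. What is it? It is a ketene: C8 stands between O1 and C4, with a double bond to each, and O1 is bonded to C8 alone. C4 carries a hydroxyl group and is joined to C7 by a single bond. C7 carries a methoxy group through O9, and its double bond runs out to a methylene end. Now look at O9. You see it bonded to C7 and to its methyl group. What has to happen to it? The new bond O9-C8 forms and C7-O9 breaks. What happens to the carbon chain in the same step? C4-C8 drops to a single bond, and C4-C7 rises to a double bond. At the saddle point, four of the five labelled atoms form a ring, and the other labelled atom lies outside it. And what do you have in the product? It is an allene and a methyl ester in one molecule: C7 now bears double bonds to C4 and to the methylene carbon, and C8 is now the ester carbon, bearing O1, O9 and C4.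

Gas phase, electronic energies, barriers from the minimum at the reactant end of the path; the geometries come from B3LYP-D3(BJ)/def2-SVP. -0.2 kcal/mol: by so much this step's barrier moves from B3LYP/def2-SVP, 36.9 kcal/mol, to B3LYP-D3(BJ)/def2-SVP, 36.7 kcal/mol. Of its class 302 steps are computed alike: for them that move has a median of -0.4 kcal/mol, and eight of ten lie between -1.1 kcal/mol and +0.2 kcal/mol: this step lies inside that span. A small median move, -0.4 kcal/mol: what counts on a next step of this class computed alike is the allowance, 0.7 kcal/mol around the barrier at B3LYP/def2-SVP with the median added: it held in eight of ten or more of these steps. If nothing is added, this step's barrier at B3LYP/def2-SVP is 0.2 kcal/mol off the one at B3LYP-D3(BJ)/def2-SVP; the sum with the median, 36.5 kcal/mol, is 0.2 kcal/mol off, within the allowance. This step belongs to the 302 steps counted.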